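Let us start with what the drawing tells us. The diene `[CH2:2]=[CH:7]/[CH:6]=[CH:5]/OC(C)=O` carries an acetoxy group on C5, one of its two ends; the other end, C2, is a plain methylene. The partner `[CH2:1]=[CH:8]C(=O)OC` has a methyl ester group on C8 and a bare methylene at C1. C2-C8 forms and C5-C1 forms. Inside the diene, C2-C7 drops to a single bond, C6-C5 drops to a single bond, and C7-C6 rises to a double bond. In the ester partner, C8-C1 drops to a single bond. The product is a cyclohexene, and the path we look at is the endo one.

What would one say without a computer? The forecaster reasoned that the acetoxy oxygen pushes density into the diene and that the ester pulls density out of its alkene. It expected this pairing to bring the barrier somewhat below that of an unsubstituted diene with the same ester partner. The forecaster thought that the acetoxy group on a forming bond would give some of this back. For the reaction energy, the forecaster reasoned that trading two pi bonds for two sigma bonds should release much energy. It expected the lost conjugation of both substituents to trim that release a little.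

Now we need a convention: energies are given in electronic energy at ωB97M-V/def2-TZVP//B3LYP-D3(BJ)/def2-SVP in the gas phase, unless something else is named, and a barrier is counted from the separated molecules. For the climb to the saddle point we then have a 15.8 kcal/mol barrier in electronic energy above the separated molecules at ωB97M-V/def2-TZVP//B3LYP-D3(BJ)/def2-SVP in the gas phase. The blind forecast of 17.0 kcal/mol for the barrier in electronic energy above the separated molecules at ωB97M-V/def2-TZVP//B3LYP-D3(BJ)/def2-SVP in the gas phase lies 1.2 kcal/mol over the calculated value and counts as a hit. On the other side of the hill, the blind forecast of -37.0 kcal/mol for the reaction energy in electronic energy between the separate, relaxed molecules of the two sides at ωB97M-V/def2-TZVP//B3LYP-D3(BJ)/def2-SVP in the gas phase lies 10.7 kcal/mol over the calculated value.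

The same saddle point carries other numbers. As a start, going from electronic energy to electronic energy with zero-point energy at B3LYP-D3(BJ)/def2-SVP in the gas phase raises the barrier, counted from the separated molecules, by 1.9 kcal/mol. Next, going from electronic energy to enthalpy at B3LYP-D3(BJ)/def2-SVP in the gas phase moves the barrier, counted from the separated molecules, by 1.0 kcal/mol, which counts as about the same. The free energy is another matter: the calculation yields a 31.4 kcal/mol barrier in free energy (harmonic, 1 atm) above the separated molecules at ωB97M-V/def2-TZVP//B3LYP-D3(BJ)/def2-SVP in the gas phase. Treating the low modes differently, we get a 32.2 kcal/mol barrier in free energy (low modes after Grimme, 1 atm) above the separated molecules at ωB97M-V/def2-TZVP//B3LYP-D3(BJ)/def2-SVP in the gas phase. A standard state fixes the concentration at which each species is counted, and for a dissolved species the usual choice is one mole per litre and not the pressure of an ideal gas. With that choice we arrive at a 30.3 kcal/mol barrier in free energy (low modes after Grimme, 1 M) above the separated molecules at ωB97M-V/def2-TZVP//B3LYP-D3(BJ)/def2-SVP in the gas phase.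

Last, where do we begin counting? The two partners form a complex on their way in, and from there we find a 17.8 kcal/mol barrier in electronic energy above the complex of the two partners at ωB97M-V/def2-TZVP//B3LYP-D3(BJ)/def2-SVP in the gas phase.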